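`C[CH2:4][NH:6]CC#N`
`CCN[CH2:3][C:10]#[N:2]`

Notes to self on the three ways one small amino nitrile can rearrange. The reactant is `CCNCC#N`. Reading the drawing: the amine nitrogen N6 carries one hydrogen and sits between two methylene carbons. C4 on one side bears a methyl group. C3 on the other side bears the cyano group, whose carbon is C10 and whose nitrogen is N2.

The fork, bond by bond. Channel 3 is `C[CH2:4][NH:6]CC#N>>C[CH-:4][NH2+:6]CC#N`: C4-H4 breaks and N6-H4 forms, and the product is drawn with a negative carbon next to a positive nitrogen. Channel 1 is `CCN[CH2:3][C:10]#[N:2]>>CCN[CH2:3][N+:2]#[C-:10]`: C3-C10 breaks and C3-N2 forms, so the cyano group is attached through its nitrogen in the product. Channel 2 is `C[CH2:4][NH:6][CH2:3]C#N>>C[CH+:4][NH:6][CH:3]=C=[N-].[H][H]`: C4-H4 breaks, C3-H3 breaks and H4-H3 forms, giving dihydrogen beside a fragment drawn with a positive C4 and a negative terminal nitrogen.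

What would one expect from the drawings alone? The forecaster reasoned that the ranking should go by how much bonding each transition state keeps and by how costly the charge separation is. For channel 1 it reasoned that the triple bond of the cyano group would survive throughout, that C3 would never be truly bare, and that the amine nitrogen would help by donating into C3. The forecaster expected that channel 1 would have the smallest barrier. For channel 3 the forecaster pictured a hydrogen bridging C4 and N6 with poor overlap, and it reasoned that the carbanion would have no conjugating group to stabilise it. That barrier should then sit clearly above the one of channel 1. For channel 2 the forecaster argued that two carbon-hydrogen bonds breaking at once and an extreme charge separation should demand the largest barrier of the three.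

Conventions before any energy: the level is ωB97X-D3/def2-TZVP in the gas phase and the energies are given in electronic energy, unless something else is named; a barrier is counted from the reactant as the data set optimised it. The energies at ωB97X-D3/def2-TZVP are those of the data set of Grambow, Pattanaik and Green; the set checked for each saddle point that the motion of the imaginary mode fits the bonds that change and reports no path followed down from any of them; bond orders, charges and any energy named at B3LYP-D3(BJ)/def2-SVP are ours, on the data set's geometries. The ranking of the three: the blind forecast that the barriers would rise in the order channel 1, channel 3 and channel 2 does not hold: in rising order of the barrier in electronic energy at ωB97X-D3/def2-TZVP in the gas phase (above the reactant as the data set optimised it): channel 1, 48.6 kcal/mol; channel 2, 70.7 kcal/mol; channel 3, 87.4 kcal/mol.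

Now each saddle point in turn, and a note on the measure used: bond orders are Wiberg bond orders in the IAO basis, at B3LYP-D3(BJ)/def2-SVP on the data set's geometries. The optimised saddle point of channel 3 has lengths of 1.10 Å for N6-H4 and 1.47 Å for C4-H4 at the transition state of channel 3. On the bond orders there: the two forming and breaking bonds have made 68% of their change in bond order on average, and the transition state of channel 3 is late. The product side of this channel comes with a reaction energy of 71.4 kcal/mol in electronic energy at ωB97X-D3/def2-TZVP in the gas phase (between the two sides as the data set optimised them) on channel 3.

For the cyano swing the computed geometry shows lengths of 2.23 Å for C3-N2 and 2.11 Å for C3-C10 at the transition state of channel 1. In bond-order terms, the two forming and breaking bonds have made 44% of their change in bond order on average, and the transition state of channel 1 is central. Comparing its two bonds: at the transition state of channel 1, C3-C10 is further along than C3-N2.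

The dihydrogen channel has lengths of 0.90 Å for H4-H3 and 1.68 Å for C4-H4 and 1.67 Å for C3-H3 at the transition state of channel 2. Its bond orders say that the three forming and breaking bonds have made 65% of their change in bond order on average, and the transition state of channel 2 is late. For the two carbon-hydrogen bonds: at the transition state of channel 2, C3-H3 and C4-H4 are about equally far along.

Side by side, the evenness of bond change reads in rising order of the synchronicity at the transition state: channel 1, 0.45; channel 2, 0.97, and channel 3, 0.98, about the same. The reaction energies stand in rising order of the reaction energy in electronic energy at ωB97X-D3/def2-TZVP in the gas phase (between the two sides as the data set optimised them): channel 1, 17.8 kcal/mol; channel 2, 54.0 kcal/mol; channel 3, 71.4 kcal/mol.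

The verdict on barriers: channel 1 has the smallest barrier of the channels told here. The gap to the next one: the barrier in electronic energy at ωB97X-D3/def2-TZVP in the gas phase (above the reactant as the data set optimised it) of channel 2 lies 22.1 kcal/mol above that of channel 1.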